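The bonds to be made and broken in `CC[C:3](=[O:5])[Si:2](C)(C)C>>CC[C:3][O:5][Si:2](C)(C)C` both belong to Si2: Si2-O5 forms between the silicon atom and the carbonyl oxygen, and Si2-C3 breaks between that silicon atom and the carbonyl carbon. The reactant is a neutral open-chain carbonyl compound in which C3 carries three groups: the doubly bonded oxygen O5, an ethyl group and Si2. The ethyl group is joined to C3 through its methylene carbon. Si2 carries three methyl groups besides C3, which gives it four bonds to carbon. O5 is bonded to C3 alone. C3 and O5 are directly bonded neighbours, and silicon passes from one to the other. C3-O5 drops to a single bond. The product is a neutral carbene: O5 now bears the silicon atom, and C3 has two neighbours, the ethyl group and O5.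

As drawn, this reaction is a 1,2-shift of silicon from carbon to oxygen in an acylsilane; a card (a summary in numbers, counted over reactions of one class) of that class is counted over 48 such reactions that we have computed ourselves; they all start from an acylsilane with three hydrogens or three methyl groups on silicon, or an acetylsilane with two hydrogens and a carbon group on silicon. Measured from the minimum at the reactant end of the path, every barrier here is an electronic energy at ωB97M-V/def2-TZVP//B3LYP-D3(BJ)/def2-SVP in the gas phase. The barriers on the card centre on a median of 29.3 kcal/mol and, for eight of ten, stay between 27.7 kcal/mol and 30.5 kcal/mol. With each member left out in turn, the median of the others misses its barrier by 0.9 kcal/mol on the mean and comes within two kcal/mol for 85% of them. Estimated from the other members alone, this reaction's barrier is 29.3 kcal/mol. For this reaction the calculation gives a barrier of 29.7 kcal/mol. This reaction's barrier falls inside the span of eight of ten of the card's barriers. By 0.4 kcal/mol the estimate is too low: a miss smaller than the card's mean error, 0.9 kcal/mol. At the saddle point, for Si2-O5 eight of ten of the card's reactions have 1.81 Å to 1.89 Å, the card estimates 1.84 Å, and the calculation gives 1.87 Å; for Si2-C3 eight of ten of the card's reactions have 2.04 Å to 2.09 Å, the card estimates 2.06 Å, and the calculation gives 2.05 Å.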